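In `CC/[CH:7]=[CH:5]/[N+](=O)[O-]` a nitro group sits on C5 and an ethyl group on C7, while in `[CH:9]#[N+:4][NH-:6]` C9 and N6 each carry one hydrogen; the product is drawn as `CC[C@@H:7]1[CH:9]=[N:4][NH:6][C@H:5]1[N+](=O)[O-]`. As drawn, from left to right, this step is a 1,3-dipolar cycloaddition of a nitrile imine to an alkene. The first molecule is a chain of three heavy atoms: C9 is triple-bonded to N4, N4 carries a formal plus charge, and N6 at the other end carries a formal minus charge. The second molecule is a four-carbon chain with a nitro group at one end, and its double bond joins C7 to C5, with the ethyl and nitro groups drawn trans across it. Each carbon of that double bond also carries one hydrogen. The product is a five-membered ring of three carbons and two nitrogens. Two bonds are new on the product side: C9-C7 forms, and N6-C5 forms. C9-N4 drops to a double bond, and C7-C5 drops to a single bond. The formal charges on N4 and N6 are gone from the drawing. C7 and C5 are stereocentres in the product, each drawn with a defined configuration. The comparison is of electronic energies in the gas phase; by reaction energy is meant the difference between the separate, relaxed molecules of the two sides; both levels are run on one set of geometries, from B3LYP-D3(BJ)/def2-SVP. At B3LYP-D3(BJ)/def2-SVP this step's reaction energy is -65.3 kcal/mol; at B3LYP-D3(BJ)/def2-TZVP it is -58.4 kcal/mol: a shift of +6.9 kcal/mol. In this class, with 323 steps counted, the same change of level shifts the reaction energy by +6.8 kcal/mol in the median, by +5.8 kcal/mol to +9.1 kcal/mol in eight of ten; this step is among those counted and lies inside that span. On a further step of the class, its reaction energy at B3LYP-D3(BJ)/def2-SVP plus 6.8 kcal/mol stands for the one at B3LYP-D3(BJ)/def2-TZVP, usually to within 2.3 kcal/mol (how far the span above reaches from its median); the margin tells how well the one level can stand in for the other in this class, not how accurate either is. For this step the rule yields -65.3 kcal/mol plus 6.8 kcal/mol, that is -58.5 kcal/mol; the value computed at B3LYP-D3(BJ)/def2-TZVP is -58.4 kcal/mol; 0.1 kcal/mol apart, inside the margin.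

How often such an estimate holds was counted on some computed cases of the class; for further cases it may hold less often.

This step's reaction energy is better taken from ωB97M-V/def2-TZVP, which on the same geometries gives -70.7 kcal/mol.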